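The 4-pyridyl member: `C[C@@H:1]1[CH2:3][C:2](c2ccncc2)=[N:4]1>>C/[CH:1]=[N:4]/[C:2](c1ccncc1)=[CH2:3]`. The cyanomethyl member: `C[C@@H:1]1[CH2:3][C:2](CC#N)=[N:4]1>>C/[CH:1]=[N:4]/[C:2](CC#N)=[CH2:3]`. Taken from left to right as drawn, the one reaction is a four-electron ring opening of a 1-azetine and so is the other.

A single group separates the two structures: on C2 the 4-pyridyl member carries a 4-pyridyl ring, and the cyanomethyl member carries a cyanomethyl group. On the left-hand side of each reaction stands a four-membered ring of C1, C3, C2 and N4, with a double bond between C2 and N4 and a methyl group on C1. On the right-hand side of each stands an open chain, in which C1 is joined to N4, N4 to C2 and C2 to C3. The bond changes are the same in both members. C3-C1 breaks, and the ring opens. C3-C2 rises to a double bond. N4-C1 rises to a double bond. C2-N4 drops to a single bond. On both sides the changed group sits on C2, an atom whose bonds change. In the 4-pyridyl member, C2 is bonded to the ring carbon opposite the pyridine nitrogen. In the cyanomethyl member, C2 is bonded to a methylene carbon, and the cyano group stands on that methylene, next to C2.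

The four numbers rest on the structures optimised at B3LYP-D3(BJ)/def2-SVP; what is compared throughout is the electronic reaction energy in the gas phase; which member has the lower, that is the more negative, reaction energy is said only for differences above 1.0 kcal/mol; right-hand side less left-hand side, taken between the reactant and the product, each at its lowest located minimum: that is either member's reaction energy. At B3LYP/def2-SVP the 4-pyridyl member shows a reaction energy of -5.0 kcal/mol, the cyanomethyl member one of -7.3 kcal/mol: a difference of 2.3 kcal/mol, and the cyanomethyl member lies lower. For the reaction energy at B3LYP-D3(BJ)/def2-SVP the calculation returns -5.5 kcal/mol for the 4-pyridyl member and -7.5 kcal/mol for the cyanomethyl member, so that the cyanomethyl member lies 2.0 kcal/mol lower. The difference, the cyanomethyl member's reaction energy less the 4-pyridyl member's, is itself a reaction energy: that of a formal exchange, the cyanomethyl member's reaction run forwards and the 4-pyridyl member's run backwards. On going from B3LYP/def2-SVP to B3LYP-D3(BJ)/def2-SVP the reaction energy of the 4-pyridyl member shifts by -0.5 kcal/mol, the one of the cyanomethyl member by -0.2 kcal/mol; the difference reads -2.3 kcal/mol at B3LYP/def2-SVP and -2.0 kcal/mol at B3LYP-D3(BJ)/def2-SVP and so changes by 0.3 kcal/mol. Within the class (399 counted pairs from 336 reactions), 0.3 kcal/mol is the median size of a difference's change, 1.0 kcal/mol that of a reaction energy's shift; in eight pairs out of ten the change is 0.7 kcal/mol or less; a lower member is named at B3LYP/def2-SVP in 312 pairs; at B3LYP-D3(BJ)/def2-SVP that member stays lower in 297, gives way in 1, and the call is too close in 14; that count includes this pair. If the pair is a new one of this class, no correction is applied: the difference at B3LYP/def2-SVP is taken over at B3LYP-D3(BJ)/def2-SVP, and eight times out of ten that misses by 0.7 kcal/mol or less; in 297 of the 312 ranked pairs the lower member stays the same; one reaction energy alone shifts by 1.0 kcal/mol in the median, at least double the 0.3 kcal/mol of a difference; the counts compare one setting with the other and give no verdict on either level. Carried over unchanged, this pair's difference would be off by 0.3 kcal/mol, within the 0.7 kcal/mol allowed; the cyanomethyl member stays the lower member, at B3LYP/def2-SVP and at B3LYP-D3(BJ)/def2-SVP.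

How often such an estimate holds was counted on some computed cases of the class; for further cases it may hold less often.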